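I plan syntheses, so I start from the drawing. At the reactant end of the path, the two molecules are as drawn on the left of this scheme: `CC(=O)[N-:4]/[N+:9](C)=[N:6]/C.CO[C:3](C)=[CH2:7]>>CO[C@@:3]1(C)[N:6](C)[N:9](C)[N:4](C(C)=O)[CH2:7]1`.

The left-hand molecule, `C/[N:6]=[N+:9](\C)[N-:4]C(C)=O`, is a chain of three nitrogens. N4 carries the acetyl group and the formal negative charge. N9, in the middle, carries a methyl group and the formal positive charge. N6, at the other end, carries a second methyl group and is joined to N9 by a double bond. The partner, `[CH2:7]=[C:3](C)OC`, has a double bond between C3 and C7: C3 holds a methoxy group and a methyl group, and C7 is a methylene end.

As drawn, from left to right, this step is a 1,3-dipolar cycloaddition of an azimine to an alkene.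

Now the right-hand side, `CO[C@:3]1(C)[CH2:7][N:4](C(C)=O)[N:9](C)[N:6]1C`. N6 is bonded to C3, and N4 is bonded to C7. Each nitrogen has three single bonds there, and the formal charges are gone. The ring in this product has five members: three nitrogens and two carbons. C3 carries four different groups: the methoxy group, the methyl group, N6 and C7. Two bonds form, N6-C3 and N4-C7. N6-N9 drops to a single bond, and C3-C7 drops to a single bond. The acetyl group and the methoxy group are untouched in the drawing. The transition state of this step has the exo shape. Endo and exo go by the alkene's methyl group here, and not by its ether group.

A word on the numbers: what follows is electronic energy at B3LYP-D3(BJ)/def2-SVP in the gas phase wherever nothing else is named, with each barrier counted from the complex of the two partners. For the bonds, the bond orders are of Wiberg's kind, in the IAO basis.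

Look at the two pairs of atoms that have to meet, N6 with C3 and N4 with C7. In the calculation, at 49% of the stretch of the path in which the bonds change the electronic energy at B3LYP-D3(BJ)/def2-SVP in the gas phase is 21.9 kcal/mol above the complex of the two partners, with N6-C3 at 2.18 Å (bond order 0.33), N4-C7 at 2.07 Å (0.38).

Where does the transition state lie? The transition state comes at 53% of the stretch of the path in which the bonds change. Judged by how far the bond changes have come, the transition state is central. Along the path the bonds change in one stage.

How high is the barrier? The climb comes out as a barrier of 22.0 kcal/mol in electronic energy above the complex of the two partners at B3LYP-D3(BJ)/def2-SVP in the gas phase. Beside it stands a barrier of 26.7 kcal/mol in electronic energy above the complex of the two partners at ωB97M-V/def2-TZVP//B3LYP-D3(BJ)/def2-SVP in the gas phase.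

Back to N6-C3 and N4-C7, the two bonds this ring depends on. Then, on the computed path, at 98% of the stretch of the path in which the bonds change the electronic energy at B3LYP-D3(BJ)/def2-SVP in the gas phase is 12.7 kcal/mol below the complex of the two partners, with N6-C3 at 1.56 Å (bond order 0.91), N4-C7 at 1.51 Å (0.95).

The point at 98% of that stretch is not the path's end: its energy stands 11.9 kcal/mol above the minimum at the product end of the path. The calculation gives a reaction energy in electronic energy between the minima at the two ends of the path at B3LYP-D3(BJ)/def2-SVP in the gas phase that comes to -24.6 kcal/mol.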